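Two new bonds have to be made in `CC(=O)[CH:1]=[N+:6]=[N-:8].CC[C:5](C)=[S:3]>>CC[C@:5]1(C)[N:8]=[N:6][C@@H:1](C(C)=O)[S:3]1`: C1-S3 and N8-C5. In the same step C1-N6 drops to a single bond, and S3-C5 drops to a single bond. One partner, `CC(=O)[CH:1]=[N+:6]=[N-:8]`, is a diazo compound: C1 is double-bonded to N6, N6 is double-bonded to N8, and the drawing places a formal positive charge on N6 and a formal negative charge on N8. The other partner, `CC[C:5](C)=[S:3]`, is a thiocarbonyl compound, with S3 double-bonded to C5. The product, `CC[C@:5]1(C)[N:8]=[N:6][C@@H:1](C(C)=O)[S:3]1`, is a neutral five-membered ring; read around it, the atoms run C1, S3, C5, N8, N6 and back to C1. As drawn, from left to right, this step is a 1,3-dipolar cycloaddition of a diazo compound to a thiocarbonyl group.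

The two ends of the diazo unit, C1 and N8, take up the new bonds: C1 bonds to the sulfur atom S3, and N8 bonds to the carbon atom C5. The central nitrogen atom N6 gains no new partner and stays bonded to C1 and N8. The link between N6 and N8 is drawn double on both sides of the reaction, and the formal charges on these two atoms are gone in the product. C1 bears a hydrogen atom and an acetyl group, whose carbonyl carbon is bonded directly to C1, and the carbonyl group therefore stands next to a reacting atom. C5 bears a methyl group and an ethyl group and carries no hydrogen atom. S3 and N8 bear no substituent. All of these groups pass into the product as drawn: C1 keeps its hydrogen atom and acetyl group, and C5 keeps its methyl and ethyl groups. In the ring, C1 and C5 each hold four different substituents, and the product is drawn with a defined configuration at both centres. At the saddle point the reacting atoms form a ring of five atoms. The carbonyl group on C1 is s-cis there, with its oxygen on the same side of its bond to C1 as the double bond C1-N6.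

How far a bond has come means the share that it has made of its change in Wiberg bond order between the path's two ends; energies are electronic, at B3LYP-D3(BJ)/def2-SVP, in the gas phase, counted from the complex of the two partners. 16.5 kcal/mol up to the saddle point, -11.1 kcal/mol from end to end of the path. At the saddle point C1-S3 measures 2.45 Å (bond order 0.34) and N8-C5 measures 2.12 Å (bond order 0.37). The 64 steps of its class, computed alike, have a median of 32% for how far the two forming bonds have come at the saddle point, and eight of ten lie between 27% and 37%; here it is 37% on the mean: this step lies at the upper edge of that span, within a point of its end. These steps split at their median reaction energy, -21.1 kcal/mol: the more downhill half has its saddle points at a median of 28%, the other half at 36%: in this class the bonds have come less far at the saddle points of the more downhill steps; this step is of the less downhill half. Its class beside two others computed alike, in the order of their median reaction energies; each gives that median and the median of how far the bonds have come at the saddle points: a 1,3-dipolar cycloaddition of a nitrile oxide to a nitrile, 69 steps: -52.6 kcal/mol, 21%; this step's class, 64 steps: -21.1 kcal/mol, 32%; a loss of dihydrogen from a five-membered ring (a 1,4-elimination across the ring), 189 steps: +10.5 kcal/mol, 47%. Eight of ten or more of the steps of this step's class keep within 5 points of its median; allow for as much on a next step of the class; less far the more downhill that next step is. On the same geometries the more reliable ωB97M-V/def2-TZVP gives this step a reaction energy of -18.9 kcal/mol. At ωB97M-V/def2-TZVP the median reaction energy for this step's class would be about -29 kcal/mol in place of -21.1 kcal/mol.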